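`FC(F)(F)c1ccc([N:5]=[N+:9]=[N-:4])cc1.CNC(=O)[CH:2]=[CH2:6]`

On the azide side, N5 carries the aromatic ring, and that ring has a trifluoromethyl group para to N5. N9 is the central nitrogen, with the formal plus charge, and N4 is the terminal nitrogen, with the formal minus charge and no substituent. On the alkene side, C2 carries the carbonyl of the methylamide group and one hydrogen, and C6 is the unsubstituted methylene end. The amide nitrogen bears one methyl group and one hydrogen, and it is two bonds away from C2.

Written out, the step is `FC(F)(F)c1ccc([N:5]=[N+:9]=[N-:4])cc1.CNC(=O)[CH:2]=[CH2:6]>>CNC(=O)[C@H:2]1[N:5](c2ccc(C(F)(F)F)cc2)[N:9]=[N:4][CH2:6]1`.

Now to walk through it. The azide has N5 and N4 at the two ends of its three-nitrogen chain, and the alkene has C2 and C6 as its two ends. The labels on the product say which end meets which: N5 is bonded to C2, and N4 is bonded to C6. So two bonds form, and the product has a ring made of C2, N5, N9, N4 and C6, five atoms in all. C2-C6 drops to a single bond, and N5-N9 drops to a single bond. N9 and N4 are joined by the one double bond of the ring, so the product is a triazoline. The formal charges of the azide are gone in the drawn product. N5 now has three single bonds: to the aromatic ring, to N9 and to C2. C2 has become a stereocentre, with the amide group, a hydrogen, N5 and C6 on it, and the product is drawn as one configuration. C6 is now a ring methylene, bonded to N4 and C2. The amide group and the aromatic ring stand on adjacent ring atoms, C2 and N5. No atom leaves, so the product holds every atom of both partners.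

The step passes through one saddle point, where the reacting atoms form a ring of five atoms, and in this transition state the amide carbonyl group is s-trans to the reacting double bond beside it. How high is that saddle point?

Energies are electronic, at B3LYP-D3(BJ)/def2-SVP; the barrier is counted from the complex of the two partners; each number in a solvent rests on single points at the gas-phase geometries and is set against the gas phase; 0.5 kcal/mol or less counts as about the same. For this saddle point the calculation gives a barrier of 18.1 kcal/mol in the gas phase. With the conductor-like model, acetonitrile raises the barrier by 0.8 kcal/mol; toluene raises it by 0.4 kcal/mol: the second counts as about the same as in the gas phase. With SMD, acetonitrile leaves the barrier unchanged to the tenth of a kcal/mol; toluene lowers it by 0.5 kcal/mol: both count as about the same as in the gas phase. Between the conductor-like model and SMD the barrier differs most for toluene: by 0.9 kcal/mol, SMD's being the lower. By charge is meant the IAO charge. The labelled atoms are the azide nitrogens N5, N9 and N4 and the alkene carbons C2 and C6: at them N5-C2 and N4-C6 form, N5-N9 and C2-C6 drop to single bonds, and N4-N9 is drawn double on both sides. At the transition state the labelled atoms bear 0.29 e less charge, signs aside, than at the reactant end of the path. Of every 100 steps computed alike whose labelled atoms bear over 0.10 e less charge, signs aside, at the transition state, acetonitrile in the conductor-like model lowers the barrier in 31, leaves it about the same in 36 and raises it in 33: this step is one of the 33 with the higher barrier; in SMD acetonitrile leaves this step's barrier about the same.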